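Notes to self on this step, structures first: `C[C:2]([CH:7]=[CH2:4])=[CH2:9].c1cc(C[CH:5]=[O:8])co1>>C[C:2]1=[CH:7][CH2:4][O:8][C@H:5](Cc2ccoc2)[CH2:9]1`. On the diene, C2 carries the methyl group and is bonded to the methylene end C9 and to C7, and C7 leads on to the other methylene end, C4. On the other partner, the aldehyde carbon C5 is doubly bonded to O8 and carries a methylene group that leads to a furan ring. So the diene ends C9 and C4 face a carbon and an oxygen, and the drawn product has a six-membered ring containing C2, C7, C4, O8, C5 and C9.

The step drawn here, read from left to right, is a hetero-Diels-Alder reaction of a diene with a heterodienophile.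

C9-C5 and C4-O8 form; C2-C7 rises to a double bond; C9-C2 and C7-C4 drop to single bonds; C5-O8 drops to a single bond. The reacting atoms make a ring of six atoms at the transition state, which is endo.

How high should this be? The forecaster reasoned that the carbonyl is unactivated and that its orbital match with a simple hydrocarbon diene is poor. It argued that the carbonyl pi bond is a reluctant partner. It expected a slow thermal process, with a barrier somewhat above that of a comparable all-carbon cycloaddition. For the energy released, the forecaster thought that three pi bonds are traded for a carbon-carbon sigma bond, a carbon-oxygen sigma bond and a new internal alkene. The forecaster argued that the new carbon-oxygen bond is strong but that the carbonyl pi bond given up is strong too. The energy released should then stay below that of an all-carbon case.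

Now the calculation, and a convention to keep in mind: unless the sentence names something else, read every energy as electronic energy at ωB97M-V/def2-TZVP on geometries from B3LYP-D3(BJ)/def2-SVP in the gas phase and every barrier as measured from the separated molecules. The saddle point comes out with a barrier of 24.1 kcal/mol at ωB97M-V/def2-TZVP//B3LYP-D3(BJ)/def2-SVP in the gas phase, in electronic energy, above the separated molecules. The blind forecast of 30.0 kcal/mol for the barrier in electronic energy above the separated molecules at ωB97M-V/def2-TZVP//B3LYP-D3(BJ)/def2-SVP in the gas phase was 5.9 kcal/mol too high.

Now the kinds of energy, one at a time. Zero-point energy brings a barrier of 26.0 kcal/mol at ωB97M-V/def2-TZVP//B3LYP-D3(BJ)/def2-SVP in the gas phase, in electronic energy with zero-point energy, above the separated molecules. The enthalpy of activation is the enthalpy of the saddle point minus that of the separated molecules: electronic energy plus zero-point energy plus thermal energy and the pressure-volume term. This step has a barrier of 25.0 kcal/mol at ωB97M-V/def2-TZVP//B3LYP-D3(BJ)/def2-SVP in the gas phase, in enthalpy, above the separated molecules. Free energy is the next kind, and the calculation has a barrier of 39.5 kcal/mol at ωB97M-V/def2-TZVP//B3LYP-D3(BJ)/def2-SVP in the gas phase, in free energy (harmonic, 1 atm), above the separated molecules. Treating the low modes differently brings a barrier of 40.0 kcal/mol at ωB97M-V/def2-TZVP//B3LYP-D3(BJ)/def2-SVP in the gas phase, in free energy (low modes after Grimme, 1 atm), above the separated molecules. Changing the standard state leaves a barrier of 37.6 kcal/mol at ωB97M-V/def2-TZVP//B3LYP-D3(BJ)/def2-SVP in the gas phase, in free energy (harmonic, 1 M), above the separated molecules. The last variant carries a barrier of 38.1 kcal/mol at ωB97M-V/def2-TZVP//B3LYP-D3(BJ)/def2-SVP in the gas phase, in free energy (low modes after Grimme, 1 M), above the separated molecules.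

Next variable: the electronic method. Level after level on the same structures (the saddle point and the minima on both sides, from B3LYP-D3(BJ)/def2-SVP), the barrier in electronic energy above the separated molecules in the gas phase reads 18.4 kcal/mol at B3LYP-D3(BJ)/def2-SVP, 22.8 kcal/mol at M06-2X/6-311+G(d,p), 24.1 kcal/mol at M06-2X/def2-TZVP, 16.2 kcal/mol at PBE0-D3(BJ)/def2-SVP and 24.1 kcal/mol at ωB97M-V/def2-TZVP. Set against the geometry's own level, from B3LYP-D3(BJ)/def2-SVP to M06-2X/6-311+G(d,p)//B3LYP-D3(BJ)/def2-SVP the barrier, counted from the separated molecules, rises by 4.4 kcal/mol; both barriers are in electronic energy in the gas phase. Next, from B3LYP-D3(BJ)/def2-SVP to M06-2X/def2-TZVP//B3LYP-D3(BJ)/def2-SVP the barrier, counted from the separated molecules, rises by 5.7 kcal/mol; both barriers are in electronic energy in the gas phase. Last, from B3LYP-D3(BJ)/def2-SVP to PBE0-D3(BJ)/def2-SVP//B3LYP-D3(BJ)/def2-SVP the barrier, counted from the separated molecules, falls by 2.2 kcal/mol; both barriers are in electronic energy in the gas phase.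

Where does the step lead? The path ends with a reaction energy of -25.7 kcal/mol at ωB97M-V/def2-TZVP//B3LYP-D3(BJ)/def2-SVP in the gas phase, in electronic energy, between the minima at the two ends of the path. The same path also carries a reaction energy of -24.5 kcal/mol at B3LYP-D3(BJ)/def2-SVP in the gas phase, in electronic energy, between the minima at the two ends of the path. The step also has a reaction energy of -28.4 kcal/mol at ωB97M-V/def2-TZVP//B3LYP-D3(BJ)/def2-SVP in the gas phase, in electronic energy, between the separate, relaxed molecules of the two sides. The blind forecast of -19.0 kcal/mol for the reaction energy in electronic energy between the separate, relaxed molecules of the two sides at ωB97M-V/def2-TZVP//B3LYP-D3(BJ)/def2-SVP in the gas phase was 9.4 kcal/mol too high.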